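Four alkynes meet one and the same partner: which of them faces the lowest barrier, and which other computed quantity, if any, changes from member to member along with that barrier?

Before any number, a sceptic wants to know what reacts. The trifluoromethyl member, drawn as a reaction, is `C[N-:3][N+:5]#[C:9]c1ccc(F)cc1.C[C:4]#[C:7]C(F)(F)F>>C[n:3]1[n:5][c:9](-c2ccc(F)cc2)[c:7](C(F)(F)F)[c:4]1C`. The partner common to all four is `C[N-:3][N+:5]#[C:9]c1ccc(F)cc1`, with a methyl group on N3, a fluorophenyl ring on C9, a negative formal charge on N3 and a positive one on N5. In every member the other molecule is an alkyne, with C4 and C7 joined by the triple bond and a methyl group on C4. Two bonds form in each case, C9-C7 and N3-C4. As drawn, the product holds a ring of five atoms: N3, N5, C9, C7 and C4.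

What, then, differs? The group on C7 and nothing else. The alkynes are `C[C:4]#[C:7]C(F)(F)F` with its trifluoromethyl group, `C[C:4]#[C:7]OC` with its methoxy group, `C[C:4]#[C:7]CO` with its hydroxymethyl group and `C[C:4]#[C:7]SC` with its methylthio group. The varied group sits directly on an atom that takes up a new bond, and in each drawn product it stands on the ring between C9 and C4. By place, then, the four form one set. By the atom that joins the group to C7, they fall into three sets: carbon in the trifluoromethyl and hydroxymethyl members, oxygen in the methoxy member, sulfur in the methylthio member.

Does a change at that one position move the height of the climb, and by how much? An energy means nothing until its convention is stated. The setting, unless another is named: electronic energy, ωB97M-V/def2-TZVP//B3LYP-D3(BJ)/def2-SVP, the gas phase, with a barrier measured from the separated molecules. Across the four alkynes, in rising order of the barrier in electronic energy above the separated molecules at ωB97M-V/def2-TZVP//B3LYP-D3(BJ)/def2-SVP in the gas phase: the trifluoromethyl member, 3.1 kcal/mol; the hydroxymethyl member, 7.5 kcal/mol, and the methoxy member, 7.8 kcal/mol, and the methylthio member, 7.9 kcal/mol, about the same. Those values span a range of 4.8 kcal/mol between the lowest and the highest value of the barrier in electronic energy above the separated molecules at ωB97M-V/def2-TZVP//B3LYP-D3(BJ)/def2-SVP in the gas phase in the series.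

Is that spread tied to one functional? A second energy evaluation gives a range of 4.8 kcal/mol between the lowest and the highest value of the barrier in electronic energy above the separated molecules at B3LYP-D3(BJ)/def2-SVP in the gas phase in the series. For the same quantity the calculation has a -0.7 kcal/mol barrier in electronic energy above the separated molecules at B3LYP-D3(BJ)/def2-SVP in the gas phase for the trifluoromethyl member.

The height of the climb is one quantity, and the energy of the whole reaction is another. Does the reaction energy change along with the barrier? In rising order of the reaction energy in electronic energy between the separate, relaxed molecules of the two sides at ωB97M-V/def2-TZVP//B3LYP-D3(BJ)/def2-SVP in the gas phase: the methoxy member, -118.2 kcal/mol, and the trifluoromethyl member, -117.3 kcal/mol, about the same; the hydroxymethyl member, -114.1 kcal/mol, and the methylthio member, -113.7 kcal/mol, about the same.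

Energies leave open what the atoms are doing at the top of the climb. To ask that, a measure for the bonds has to be agreed, and the bond orders are of Wiberg's kind, in the IAO basis, at B3LYP-D3(BJ)/def2-SVP. How far have C9-C7 and N3-C4 come at the transition state, and have they come equally far? Over the series, the transition state is early in all four members. A single word on position needs values behind it. C9-C7 stands at 14% of its change in bond order at the transition state of the trifluoromethyl member, and N3-C4 stands at 14% of its change in bond order. At the transition state of the trifluoromethyl member, N3-C4 and C9-C7 are about equally far along. Does that evenness extend to the other alkynes? C9-C7 and N3-C4 are about equally far along at the transition state of the hydroxymethyl member, and C9-C7 and N3-C4 are about equally far along at the transition state of the methylthio member. The methoxy member needs its own two values, each stated for itself: C9-C7 stands at 16% of its change in bond order at the transition state of the methoxy member, and N3-C4 stands at 13% of its change in bond order.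

Bond orders are one ruler and distances are another, and a sceptic checks both. What separates the reacting atoms at that same point on the path? In rising order of the length of C9-C7 at the transition state: the methoxy member, 2.33 Å; the hydroxymethyl member, 2.37 Å; the methylthio member, 2.41 Å, and the trifluoromethyl member, 2.41 Å, about the same. That leaves N3-C4, which has to be read member by member. The optimised structures have N3-C4 at 2.39 Å at the transition state of the trifluoromethyl member and N3-C4 at 2.39 Å at the transition state of the hydroxymethyl member. The two alkynes with oxygen or sulfur on C7 have N3-C4 at 2.53 Å at the transition state of the methoxy member and N3-C4 at 2.36 Å at the transition state of the methylthio member.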